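Look with me at the step as drawn: `c1cc(/N=N/c2cc(C)c[c:2]c2N(C(=O)c2ccc3C(N(C(=O)c3c2)N2C(c3c(cccc3)C2=O)=O)=O)C[CH:3]=[CH2:4])ccc1C>>c12ccccc2C(=O)N(N2C(=O)c3ccc(cc3C2=O)C(=O)N2c3c(cc(c[c:2]3[CH2:4][CH:3]C2)C)/N=N/c2ccc(C)cc2)C1=O`. What sits on the reacting atoms? C2 is the radical carbon of an aryl ring, and its neighbour in that ring bears the amide nitrogen. That nitrogen carries an aroyl group and an allyl group, whose alkene carbons are C3 and C4, with C4 as the methylene end. In kind, the step is a six-membered ring closure by an aryl radical onto an allyl group. What has to change? The bond C4-C2 forms, and C4-C3 becomes single. In the product the unpaired electron stands on C3.

What would you expect from the structures alone? The forecaster reasoned that the aryl radical would be very reactive. The new sigma bond should be much stronger than the alkene pi bond, so the step should be strongly exothermic. An early transition state should come with that, with C4 distant from C2. The forecaster argued that the tether through nitrogen would raise the barrier. Freezing the rotors of the allyl chain should add a further cost in free energy.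

Now to the calculation. Take the alkene bond: the computation gives C4-C3 at 1.32 Å at the start of the path. And at the saddle point? The optimised structure has C4-C2 of length 2.34 Å at the saddle point and a C4-C3 distance of 1.34 Å in the transition structure. The guess of 2.32 Å for C4-C2 came out 0.02 Å too short. On the other side of the step you find C4-C2 of length 1.51 Å at the product end and a C4-C3 distance of 1.49 Å at the end of the path.

How high is the climb? Here gas-phase free energy (1 atm, 298 K, low modes treated after Grimme) is meant, measured from the minimum on the reactant side. The origin of the energies and structures is the neural network potential OrbMol v2. You get a barrier of 5.2 kcal/mol. The blind guess of 8.0 kcal/mol for the barrier ended up 2.8 kcal/mol too high. And where does the step finish? You are left with a reaction energy that comes to -38.2 kcal/mol from start to end of the path. The path began from one initial conformer. The potential was trained to match ωB97M-V/def2-TZVPD.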